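Begin at the reactant end of the path, before any bond has started to change. Here is the step as drawn, left to right: `C[C:4]1=[CH:1][C@@H:7](OC(F)(F)F)[O:5]1>>C[C:4](/[CH:1]=[CH:7]/OC(F)(F)F)=[O:5]`. As drawn, from left to right, this step is a four-electron ring opening of a 2H-oxete.

What do you have on the left? Walk round the ring by its labels. C4 has a double bond to C1, C1 is joined to C7 by a single bond, C7 is joined to O5, and O5 is bonded back to C4. That makes a four-membered ring of three carbons and one oxygen.

What does each of these atoms bear beyond its ring bonds? C4 bears a methyl group. C1 bears one hydrogen. C7 bears one hydrogen and a trifluoromethoxy group, attached through that group's own oxygen, so C7 has two oxygens on it: O5 of the ring and the oxygen of the substituent. C7 is also a stereocentre as drawn. O5 bears nothing beyond its two ring bonds.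

And on the right? You find an open chain with no ring left. C4 still bears its methyl group and now has a double bond to O5, so that end of the chain is a ketone. C1 still bears its hydrogen. C7 still bears its hydrogen and the trifluoromethoxy group, and it is no longer a stereocentre. The double bond between C1 and C7 is drawn trans.

Which bonds change on the way from left to right? There are four of them, and you can read each one off the two drawings. O5-C7 breaks, and this is the one bond that is lost; the ring opens there. O5-C4 rises to a double bond. C1-C7 rises to a double bond. C4-C1 drops to a single bond.

Does any bond form between atoms that were apart on the left? None does. Count the double bonds among these four atoms: one on the left, two on the right. The atoms stay linked as a chain, from C7 through C1 and C4 to O5, with the trifluoromethoxy group at the C7 end and the methyl group on C4.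

At B3LYP-D3(BJ)/def2-SVP in the gas phase: electronic energies, counted from the minimum at the reactant end of the path; a bond's progress is the share made of its change in Wiberg bond order between the path's two ends. The barrier comes to 17.9 kcal/mol, the reaction energy to -25.4 kcal/mol. The saddle point has O5-C7 at 1.96 Å (bond order 0.48). The 209 steps of its class, computed alike, have a median of 48% for how far the breaking bond has come at the saddle point, and eight of ten lie between 45% and 57%; here it is 50%: this step lies inside that span. Halved at the median of their reaction energies, -27.6 kcal/mol, these steps show a median of 48% at the saddle points of the more downhill half and of 50% in the other half: in this class the two halves do not part clearly; this step is of the less downhill half. Three classes computed alike, in the order of their median reaction energies, each with that median and with the median of how far the bonds have come at its saddle points: a 1,3-dipolar cycloaddition of a nitrile sulfide to an alkene, 410 steps: -33.6 kcal/mol, 27%; this step's class, 209 steps: -27.6 kcal/mol, 48%; a [1,5]-sigmatropic shift of a silyl group around a cyclopentadiene ring, 152 steps: +1.4 kcal/mol, 51%. At the more reliable ωB97M-V/def2-TZVP the median reaction energy for the 1,3-dipolar cycloaddition of a nitrile sulfide to an alkene would be about -44 kcal/mol in place of -33.6 kcal/mol.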